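The bonds to make and break in `C[C:6](=O)[CH2:4]/[C:2](N)=[CH:1]\N>>C[C:6](=O)[C@@H:1](N)[C:2](N)=[CH2:4]`: C6-C1 forms, C4-C6 breaks. What is called its class here: steps of two public data sets, computed anew, whose bonds form, break and change in order between the same elements and in the same pattern as this one's.

Both sides are open chains and isomers of each other, with no ring drawn in either. The reactant is a methyl ketone. C6 is its carbonyl carbon, with three neighbours: the oxygen, the methyl carbon and C4. C4 is a methylene carbon bonded to C6 and C2. C2 and C1 are the two ends of the carbon-carbon double bond, and each of them carries an amino group. C2 bears no hydrogen; its neighbours are C4, C1 and the nitrogen of its amino group. C1 bears one hydrogen beside its amino group. So the reacting atoms are the three chain carbons C4, C2 and C1 plus the carbonyl carbon C6 at the C4 end.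

The oxygen and the methyl group stay on C6, and the whole acetyl group changes its carbon partner: it leaves C4 and ends up on C1, at the other end of the three-carbon unit. Neither amino group changes its carbon, and no hydrogen changes its carbon: C4 has two hydrogens on both sides, C1 has one. Bond orders in the chain change as well. C4-C2 rises to a double bond. C2-C1 drops to a single bond. New in the product: C4 is now an end methylene, and C1 is a stereocentre, drawn with one configuration, bearing a hydrogen, its amino group, the acetyl carbon C6 and C2. At the saddle point the reacting atoms form a ring of four atoms: C6, C4, C2 and C1.

Electronic energies in the gas phase, barriers from the minimum at the reactant end of the path; both levels on geometries from B3LYP-D3(BJ)/def2-SVP. At M06-2X/def2-TZVP this step's barrier is 52.4 kcal/mol, at ωB97M-V/def2-TZVP 52.1 kcal/mol: a move by -0.3 kcal/mol. For that change the class's median is +0.4 kcal/mol over 808 steps computed alike; eight of ten lie between -1.1 kcal/mol and +2.2 kcal/mol; this step lies inside that span. The class's median move, +0.4 kcal/mol, is small: what counts on a next step of this class computed alike is the allowance: the barrier at M06-2X/def2-TZVP with the median added came within 1.8 kcal/mol of the barrier at ωB97M-V/def2-TZVP in eight of ten or more of these steps. For this step too the sum came within the allowance: 52.8 kcal/mol, 0.7 kcal/mol from its barrier at ωB97M-V/def2-TZVP; without the median added the miss is 0.3 kcal/mol; this step is one of the 808 steps counted.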